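`[CH2:8]=[N+:6]=[N-:4].C/[CH:9]=[CH:5]/C>>C[C@H:9]1[CH2:8][N:6]=[N:4][C@@H:5]1C`

`[CH2:8]=[N+:6]=[N-:4].C/[CH:9]=[CH:5]/[N+](=O)[O-]>>C[C@@H:9]1[CH2:8][N:6]=[N:4][C@H:5]1[N+](=O)[O-]`

The two reactions shown share their class: either one, taken from left to right as drawn, is a 1,3-dipolar cycloaddition of a diazo compound to an alkene.

One group is swapped between the two drawings: the methyl member has a methyl group on C5 where the nitro member has a nitro group. On the left-hand side of each reaction stand two separate molecules: diazomethane, with the chain C8, N6, N4, and an alkene with its double bond between C9 and C5. On the right-hand side stands one molecule, a five-membered ring of C8, N6, N4, C5 and C9. The right-hand side has two bonds that the left-hand side lacks: C8-C9 and N4-C5, both new single bonds. C9-C5 drops to a single bond, and C8-N6 drops to a single bond. The formal charges on N6 and N4 are gone. The changed group sits directly on C5, an atom whose bonds change, on both sides of each reaction; on the right-hand side C5 is a ring carbon bonded to N4.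

The reaction energies compared are electronic ones, for the gas phase; at neither level is a structure relaxed again: reactants and products stand as optimised at B3LYP-D3(BJ)/def2-SVP; reaction energies are ranked with their signs, the more negative being the lower, and not ranked at 1.0 kcal/mol or less apart; for both members the reaction energy is taken between the separate, relaxed molecules of the two sides, right-hand side less left-hand side.

At B3LYP-D3(BJ)/def2-SVP the reaction energy of the methyl member is -33.0 kcal/mol and that of the nitro member -29.8 kcal/mol; the methyl member's reaction energy is the lower of the two, by 3.2 kcal/mol.

The reaction energies at B3LYP-D3(BJ)/def2-TZVP are -29.3 kcal/mol (the methyl member) and -25.5 kcal/mol (the nitro member); the methyl member's reaction energy is the lower of the two, by 3.8 kcal/mol.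

On paper, the nitro member's reaction forwards and the methyl member's backwards add up to an exchange, whose energy is the nitro member's reaction energy less the methyl member's.

Putting B3LYP-D3(BJ)/def2-TZVP in place of B3LYP-D3(BJ)/def2-SVP shifts the methyl member's reaction energy by +3.7 kcal/mol and the nitro member's by +4.3 kcal/mol; the difference reads +3.2 kcal/mol at B3LYP-D3(BJ)/def2-SVP and +3.8 kcal/mol at B3LYP-D3(BJ)/def2-TZVP and so changes by 0.6 kcal/mol.

For this class the count runs over 132 pairs, which draw on 150 reactions: signs aside, the median is 4.3 kcal/mol for a reaction energy's shift and 0.6 kcal/mol for a difference's change, and 1.1 kcal/mol bounds the change in eight pairs out of ten; a lower member can be named at B3LYP-D3(BJ)/def2-SVP in 92 pairs: at B3LYP-D3(BJ)/def2-TZVP the same member is lower in 80, the other in none, and the call is too close in 12; this pair was itself counted.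

Given a further pair from this class, carry the difference at B3LYP-D3(BJ)/def2-SVP over unchanged; eight times out of ten the difference at B3LYP-D3(BJ)/def2-TZVP lies within 1.1 kcal/mol of that; the lower member stays the lower in 80 of 92 pairs that can be ranked; one reaction energy alone shifts by 4.3 kcal/mol in the median, at least double the 0.6 kcal/mol of a difference; the accuracy of either level is not what these counts test.

This pair: a change of 0.6 kcal/mol in the difference, within the 1.1 kcal/mol that covers eight pairs in ten; and the methyl member keeps the lower reaction energy from B3LYP-D3(BJ)/def2-SVP to B3LYP-D3(BJ)/def2-TZVP.

How often such an estimate holds was counted on some computed cases of the class; for further cases it may hold less often.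

B3LYP-D3(BJ)/def2-TZVP puts the reaction energies too high: on the same geometries ωB97M-V/def2-TZVP gives -38.8 kcal/mol for the methyl member and -35.7 kcal/mol for the nitro member.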